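`c1(cccc(c1)-n1nc(CC)c2c1nc(nc2N)O[c:4]1ccc2c(cc(=O)o[c:2]2[cH:7]1)O)F.F[C:1](F)F`

The question is how high the barrier is and how long C7-C1 is at the saddle point for the step `c1(cccc(c1)-n1nc(CC)c2c1nc(nc2N)O[c:4]1ccc2c(cc(=O)o[c:2]2[cH:7]1)O)F.F[C:1](F)F>>o1c(=O)cc(O)c2[c:2]1[C@H:7]([C:4](C=C2)Oc1nc2n(-c3cc(F)ccc3)nc(CC)c2c(N)n1)[C:1](F)(F)F`.

The forecaster could see the structures and the bonds that change, and it could see no number of the calculation. As drawn, the step is an attack of a small carbon radical at a carbon of a six-membered aromatic ring. In the substrate, C7 bears a hydrogen and sits between two ring carbons. C4 carries the oxygen that links this ring to the other ring system, and C2 carries a ring oxygen. In the product, C7 bears both that hydrogen and C1, the carbon of the trifluoromethyl group. C7-C1 forms and no bond breaks, while C4-C7 and C2-C7 each drop to a single bond.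

The forecaster expected the step to release energy and to have an early transition state. The forecaster reasoned that both oxygens would donate electron density to C7. It thought that this would suit an electron-poor radical. The forecaster argued that the pyrimidine-type ring and the carbonyl group would draw some of that density away, so the activation should be moderate. It judged the loss of the intact benzene ring to be the cost of the step. The forecaster reasoned that the loss of translational and rotational entropy on combining two separate species would dominate the free energy barrier. Since the transition state should be early, the forecaster expected C7-C1 to remain long, well beyond a normal single bond.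

For the energies, gas-phase free energy (1 atm, 298 K, low modes treated after Grimme) is meant, counted from the separate molecules. Behind coordinates and energies stands a neural network potential named OrbMol v2.

The computation yields a 15.5 kcal/mol barrier. The blind guess of 11.5 kcal/mol for the barrier lies 4.0 kcal/mol under the calculated value. The step comes out with a reaction energy of -10.2 kcal/mol between the separate, relaxed molecules of the two sides. The path started from one starting conformer.

Now the geometry. The ring bonds around C7 appear as C4-C7 at 1.38 Å at the reactant end of the path and C2-C7 at 1.39 Å at the path's reactant end. The other side of the step has C4-C7 measuring 1.50 Å at the product end of the path and C2-C7 at 1.50 Å in the path's last minimum, along with C7-C1 at 1.54 Å at the product end. The saddle point shows C4-C7 measuring 1.41 Å at the saddle point and C2-C7 at 1.41 Å in the transition structure. The same structure also has a C7-C1 length of 2.20 Å at the saddle point. The guess of 2.35 Å for C7-C1 is 0.15 Å longer than the calculated value. The potential approximates ωB97M-V with def2-TZVPD. A shift fitted to DFT on similar steps raised the energy of the separated reactants by four tenths of a kcal/mol.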